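`C[O-:4].CC[N+:3](C)(C)[CH3:7]`

The oxygen O4 carries one methyl group and a formal negative charge. The nitrogen N3 carries four groups, an ethyl group and three methyl groups, and with them a formal positive charge. One of those three methyl groups is C7, the carbon that the labels mark as reacting. The step as drawn is `C[O-:4].CC[N+:3](C)(C)[CH3:7]>>C[O:4][CH3:7].CC[N:3](C)C`.

The step drawn here, read from left to right, is a bimolecular nucleophilic substitution at an onium salt by an anion.

The bond O4-C7 forms and the bond C7-N3 breaks. On the right of the arrow O4 stands between two methyl groups, N3 keeps its ethyl group and two methyl groups, and neither side of the pair bears a charge any more.

Which way should the energy go? The forecaster reasoned that the loss of both charges should favour the right side even with the ions screened by their surroundings. It reasoned that the new carbon-oxygen bond should be stronger than the carbon-nitrogen bond it replaces. The forecaster assumed that the positive charge on N3 would weaken that carbon-nitrogen bond further. The forecaster concluded that the reaction energy should be negative.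

And how high should the pass be? The forecaster reasoned that the attraction between anion and cation should ease the approach. It expected a methyl carbon to be an easy place to substitute. The forecaster thought that the driving force should bring the transition state early. It concluded that the barrier above the separated ions should be on the easy side.

How high does the pass stand, then? Unless something else is named, an energy here is an electronic energy at ωB97M-V/def2-TZVP on geometries from B3LYP-D3(BJ)/ma-def2-SVP (with p functions on hydrogen) in a conductor-like polarizable continuum model of acetonitrile and a barrier is counted from the separated molecules; the geometries were optimised in that medium too. The calculation finds a barrier of 12.4 kcal/mol in electronic energy above the separated molecules at ωB97M-V/def2-TZVP//B3LYP-D3(BJ)/ma-def2-SVP (with p functions on hydrogen) in a conductor-like polarizable continuum model of acetonitrile. The blind forecast of 12.0 kcal/mol for the barrier in electronic energy above the separated molecules at ωB97M-V/def2-TZVP//B3LYP-D3(BJ)/ma-def2-SVP (with p functions on hydrogen) in a conductor-like polarizable continuum model of acetonitrile proved 0.4 kcal/mol too low, which counts as a hit.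

Where else can the count begin? Anion and cation can meet in a complex, and that minimum stands at the reactant end of the path. The saddle point then shows a barrier of 22.5 kcal/mol in electronic energy above the complex of the two partners at ωB97M-V/def2-TZVP//B3LYP-D3(BJ)/ma-def2-SVP (with p functions on hydrogen) in a conductor-like polarizable continuum model of acetonitrile.

How far apart do the two zeros lie for the method of the geometries? Counted from the complex of the two partners the barrier in electronic energy at B3LYP-D3(BJ)/ma-def2-SVP (with p functions on hydrogen) in a conductor-like polarizable continuum model of acetonitrile is 6.4 kcal/mol higher than counted from the separated molecules. The depth of the complex is no sharp number here: in a double-zeta basis close partners borrow each other's basis functions, and that lowers both the complex and the transition state by a few kcal/mol against the separated molecules.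

What do other levels make of the same structures? The geometries stay as they are and only the energy is taken again. With the saddle point and the minima on both sides kept as optimised at B3LYP-D3(BJ)/ma-def2-SVP (with p functions on hydrogen), the barrier in electronic energy above the separated molecules in a conductor-like polarizable continuum model of acetonitrile comes to 13.7 kcal/mol at B3LYP-D3(BJ)/ma-def2-SVP (with p functions on hydrogen), 13.5 kcal/mol at M06-2X/def2-TZVP, 14.1 kcal/mol at ωB97X-D/def2-TZVP and 12.4 kcal/mol at ωB97M-V/def2-TZVP.

Where does the step lead? The step has a reaction energy that comes to -27.9 kcal/mol in electronic energy between the separate, relaxed molecules of the two sides at ωB97M-V/def2-TZVP//B3LYP-D3(BJ)/ma-def2-SVP (with p functions on hydrogen) in a conductor-like polarizable continuum model of acetonitrile. The blind forecast of -45.0 kcal/mol for the reaction energy in electronic energy between the separate, relaxed molecules of the two sides at ωB97M-V/def2-TZVP//B3LYP-D3(BJ)/ma-def2-SVP (with p functions on hydrogen) in a conductor-like polarizable continuum model of acetonitrile proved 17.1 kcal/mol too low. The path has a reaction energy that comes to -18.2 kcal/mol in electronic energy between the minima at the two ends of the path at ωB97M-V/def2-TZVP//B3LYP-D3(BJ)/ma-def2-SVP (with p functions on hydrogen) in a conductor-like polarizable continuum model of acetonitrile. The same path shows a reaction energy that comes to -16.2 kcal/mol in electronic energy between the minima at the two ends of the path at B3LYP-D3(BJ)/ma-def2-SVP (with p functions on hydrogen) in a conductor-like polarizable continuum model of acetonitrile.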